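Two bonds have to form and two have to break in `C[N:1](O)[C@@H:4](O)[C@@H:7](N)[OH:2]>>C[N:1](O)[C@@H:7](N)[CH:4](O)[OH:2]`: C7-N1 and C4-O2 form, C7-O2 and C4-N1 break. On the left, N1 is joined to C4 and also carries a methyl group and a hydroxyl group. C4 bears a hydroxyl group of its own and is joined to C7, and C7 bears an amino group and the hydroxyl oxygen O2. On the right, N1 stands on C7 and O2 stands on C4, so C4 now bears two hydroxyl groups and C7 bears two nitrogens. The methyl group and the hydroxyl group stay on N1, the amino group stays on C7, and the two carbons stay joined. N1 and O2 have traded places across the two carbons. At the transition state, the reacting atoms form a ring of four atoms.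

Two conventions apply from here on. Unless something else is named, an energy here is an electronic energy at B3LYP-D3(BJ)/def2-SVP in the gas phase, and a barrier is counted from the minimum at the reactant end of the path. The bond orders are of Wiberg's kind, in the IAO basis. In the calculation, the path runs in one stage. Where do C7, C4, N1 and O2 stand on the climb? At 25% of the stretch of the path in which the bonds change the electronic energy at B3LYP-D3(BJ)/def2-SVP in the gas phase is 69.8 kcal/mol above the minimum at the reactant end of the path, with C7-N1 at 2.52 Å (bond order 0.02), C4-O2 at 2.03 Å (0.17), C7-O2 at 1.87 Å (0.56), C4-N1 at 2.02 Å (0.58).

Where does the transition state lie? The transition state comes at 40% of the stretch of the path in which the bonds change. For the climb to it, the calculation finds a barrier in electronic energy above the minimum at the reactant end of the path at B3LYP-D3(BJ)/def2-SVP in the gas phase that comes to 83.4 kcal/mol. Beside it stands a barrier in electronic energy above the minimum at the reactant end of the path at ωB97M-V/def2-TZVP//B3LYP-D3(BJ)/def2-SVP in the gas phase that comes to 89.5 kcal/mol. How far have the four bonds come at that point? The four forming and breaking bonds have made 49% of their change in bond order at the transition state, on average: by that measure (under 40% early, over 60% late) it is central; where it lies on the way, in per cent of the stretch, is another measure. Of the two bonds at N1, which has moved further there? C4-N1 is further along than C7-N1 at the transition state.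

Do the bonds change together or one after the other? Along the path C7-O2 and C4-N1 change together, while along the path C7-N1 lags behind C7-O2. Along the path C7-N1 lags behind C4-O2. Where does C7-N1, the new bond at N1, reach the middle of its change? C7-N1 reaches half of its change at 66% of the stretch of the path in which the bonds change.

What do the atoms C7 and N1, and C4 and O2, show further along the path? At 76% of the stretch of the path in which the bonds change the electronic energy at B3LYP-D3(BJ)/def2-SVP in the gas phase is 40.8 kcal/mol above the minimum at the reactant end of the path, with C7-N1 at 2.11 Å (bond order 0.56), C4-O2 at 1.41 Å (0.94), C7-O2 at 2.32 Å (0.04), C4-N1 at 2.66 Å (0.02). The point at 76% of that stretch is not the path's end: its energy stands 37.5 kcal/mol above the minimum at the product end of the path. The calculation gives a reaction energy in electronic energy between the minima at the two ends of the path at B3LYP-D3(BJ)/def2-SVP in the gas phase that comes to 3.3 kcal/mol.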